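`Br[c:1]1[cH:8][cH:9]o[cH:6]1.O=C/[CH:2]=[CH:3]/c1ccco1`

Notes to self on one saddle point and the numbers it carries. Structures come first. In the bromo-substituted furan ring, C6 and C9 are the two carbons bonded to the ring oxygen. Bromine sits on C1, which is bonded to C6, while C8, bonded to C9, carries a hydrogen. In the other partner, the formyl group sits on C2 and a furan ring sits on C3, and C2-C3 is the double bond between them.

The step as drawn: `Br[c:1]1[cH:8][cH:9]o[cH:6]1.O=C/[CH:2]=[CH:3]/c1ccco1>>O=C[C@@H:2]1[C@H:9]2O[C@H:6]([C:1](Br)=[CH:8]2)[C@H:3]1c1ccco1`. The step drawn here, read from left to right, is a Diels-Alder reaction.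

Comparing the two sides, C9-C2 forms and C6-C3 forms, so the ring oxygen ends up bridging C9 and C6. C2-C3 drops to a single bond. C9-C8 and C1-C6 each drop to a single bond, and C8-C1 rises to a double bond. The optimised transition state is endo, with the formyl group s-cis to the C2-C3 double bond, and its reacting atoms form a ring of six atoms.

How high is the climb to that saddle point? And which number does "the barrier" refer to? The level is ωB97M-V/def2-TZVP//B3LYP-D3(BJ)/def2-SVP in the gas phase, the energies are given in electronic energy and a barrier is counted from the separated molecules, unless something else is named. On that convention the step has a 19.7 kcal/mol barrier at ωB97M-V/def2-TZVP//B3LYP-D3(BJ)/def2-SVP in the gas phase, in electronic energy, above the separated molecules.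

Now the kinds of energy, one at a time. With zero-point energy included, the step shows a 20.8 kcal/mol barrier at ωB97M-V/def2-TZVP//B3LYP-D3(BJ)/def2-SVP in the gas phase, in electronic energy with zero-point energy, above the separated molecules. Enthalpy brings a 20.3 kcal/mol barrier at ωB97M-V/def2-TZVP//B3LYP-D3(BJ)/def2-SVP in the gas phase, in enthalpy, above the separated molecules.

The free energy of activation is the difference in Gibbs free energy between the transition state and the separated starting molecules, at a stated temperature and standard state.

The calculation places this step at a 34.0 kcal/mol barrier at ωB97M-V/def2-TZVP//B3LYP-D3(BJ)/def2-SVP in the gas phase, in free energy (harmonic, 1 atm), above the separated molecules. The other treatment of the low modes brings a 35.0 kcal/mol barrier at ωB97M-V/def2-TZVP//B3LYP-D3(BJ)/def2-SVP in the gas phase, in free energy (low modes after Grimme, 1 atm), above the separated molecules. The standard state is the last switch. On the harmonic side it yields a 32.1 kcal/mol barrier at ωB97M-V/def2-TZVP//B3LYP-D3(BJ)/def2-SVP in the gas phase, in free energy (harmonic, 1 M), above the separated molecules. On the low-mode side it yields a 33.1 kcal/mol barrier at ωB97M-V/def2-TZVP//B3LYP-D3(BJ)/def2-SVP in the gas phase, in free energy (low modes after Grimme, 1 M), above the separated molecules.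

Next, keep the geometries and vary the level of theory. With the saddle point and the minima on both sides kept as optimised at B3LYP-D3(BJ)/def2-SVP, the barrier in electronic energy above the separated molecules in the gas phase comes to 17.9 kcal/mol at B3LYP-D3(BJ)/def2-SVP, 28.0 kcal/mol at B3LYP/6-31G(d), 20.9 kcal/mol at M06-2X/def2-TZVP, 13.8 kcal/mol at PBE0-D3(BJ)/def2-SVP and 19.7 kcal/mol at ωB97M-V/def2-TZVP.

Each of these can also be set against the level that made the geometry. Taking them one by one, in electronic energy in the gas phase, the change from B3LYP-D3(BJ)/def2-SVP to B3LYP/6-31G(d)//B3LYP-D3(BJ)/def2-SVP raises the barrier, counted from the separated molecules, by 10.1 kcal/mol. Likewise, in electronic energy in the gas phase, the change from B3LYP-D3(BJ)/def2-SVP to M06-2X/def2-TZVP//B3LYP-D3(BJ)/def2-SVP raises the barrier, counted from the separated molecules, by 3.0 kcal/mol. And for the third, in electronic energy in the gas phase, the change from B3LYP-D3(BJ)/def2-SVP to PBE0-D3(BJ)/def2-SVP//B3LYP-D3(BJ)/def2-SVP lowers the barrier, counted from the separated molecules, by 4.1 kcal/mol.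

Last, where the step leads. The geometry's own level gives a reaction energy of 5.1 kcal/mol at B3LYP-D3(BJ)/def2-SVP in the gas phase, in electronic energy, between the minima at the two ends of the path. The home level gives a reaction energy of -4.1 kcal/mol at ωB97M-V/def2-TZVP//B3LYP-D3(BJ)/def2-SVP in the gas phase, in electronic energy, between the minima at the two ends of the path.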